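Two bonds have to be made in `C[N:3]=[N+:5]=[N-:2].CC[C:7]#[C:8]C(=O)OC>>CC[c:7]1[n:3](C)[n:5][n:2][c:8]1C(=O)OC`: N3-C7 and N2-C8. No bond is severed outright: N3-N5, N5-N2 and C7-C8 all remain, and each goes down in order.

The step drawn here, read from left to right, is a 1,3-dipolar cycloaddition of an azide to an alkyne.

Partners, for my own reference. The azide is methyl azide, a chain of three nitrogens with a methyl group at one end. N3 carries that methyl group and is drawn with a double bond to N5. N5 is the middle nitrogen: it carries the formal plus charge and has a second double bond, to N2. N2 is the open end of the chain, has no substituent and carries the formal minus charge.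

The other partner is an alkyne with different groups at its two carbons. C7 and C8 are joined by the triple bond. C7 carries an ethyl group. C8 carries a methyl ester group, attached through the carbonyl carbon. Neither alkyne carbon bears a hydrogen.

The pairing to keep straight: N3, the nitrogen with the methyl group, bonds to C7, the carbon with the ethyl group. N2, the bare end, bonds to C8, the carbon with the ester group. N5 takes on no new partner.

At the saddle point the reacting atoms N3, N5, N2, C8 and C7 form a ring of five atoms.

New in the product is a five-membered ring of three nitrogens and two carbons, closed by N3-C7 and N2-C8. N3 now bears the methyl group and C7, and C8 bears the ester group and N2.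

On geometries from B3LYP-D3(BJ)/def2-SVP throughout: electronic energies in the gas phase, with barriers from the separated molecules.

Between B3LYP/def2-SVP and B3LYP-D3(BJ)/def2-SVP this step's barrier moves by -6.5 kcal/mol: from 19.5 kcal/mol to 13.0 kcal/mol.

Eight of ten of the 131 steps of its class computed alike show a move between -8.0 kcal/mol and -5.2 kcal/mol, with a median of -6.6 kcal/mol: this step lies inside that span.

The barrier at B3LYP/def2-SVP with the class's median added came within 1.4 kcal/mol of the barrier at B3LYP-D3(BJ)/def2-SVP in eight of ten or more of these steps: allow for as much on a next step of the class.

On this step itself 19.5 kcal/mol with the median added gives 12.9 kcal/mol, 0.1 kcal/mol from the 13.0 kcal/mol at B3LYP-D3(BJ)/def2-SVP: within that allowance; taken as it is, the barrier at B3LYP/def2-SVP misses that at B3LYP-D3(BJ)/def2-SVP by 6.5 kcal/mol; this step is one of the 131 steps counted.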